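`[BH3-:4][NH3+:8].COC[C:7](c1ccoc1)=[O:2]`

To see which bonds have to be made and broken among H4, H8, B4, N8, C7 and O2, you start from the reaction as drawn: `[BH3-:4][NH3+:8].COC[C:7](c1ccoc1)=[O:2]>>[BH2:4][NH2:8].COC[C@H:7](c1ccoc1)[OH:2]`. The step drawn here, read from left to right, is a transfer of two hydrogens from an amine borane to a carbonyl group.

Two molecules stand on the left. Which one gives up the hydrogens? It is the amine borane `[BH3-:4][NH3+:8]`. There, B4 and N8 are bonded to each other, B4 carries three hydrogens, H4 among them, and N8 carries three hydrogens, H8 among them. As drawn, B4 bears a formal negative charge and N8 a formal positive one.

The other molecule is the ketone `COC[C:7](=[O:2])c1ccoc1`. What does its carbonyl carbon carry? C7 is double-bonded to O2 and has two carbon neighbours, and it carries no hydrogen. One neighbour is a carbon of a furan ring. The other is a methylene group, which bears a methoxy group through its oxygen. The furan ring has five atoms, four carbons and one oxygen, and the ring carbon that holds the carbonyl group stands one carbon away from the ring oxygen.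

Now count the changes. Which bonds form? Two of them, H8-O2 and H4-C7. Which bonds break? Two as well, H8-N8 and B4-H4. So H8 passes from N8 to O2, and H4 passes from B4 to C7. You can see the pairing: the hydrogen on boron ends on carbon, and the hydrogen on nitrogen ends on oxygen. C7-O2 drops to a single bond.

What stands on the right? One product is the alcohol `COC[C@@H:7]([OH:2])c1ccoc1`. Its C7 carries the former H4, O2 with the former H8 on it, the furan ring and the methylene group with its methoxy group. Those are four different groups, and C7 is drawn as a stereocentre with one defined configuration. The other product is `[BH2:4][NH2:8]`, in which B4 and N8 remain bonded to each other and each carries two hydrogens. Neither atom bears a formal charge there.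

A bond's progress is the share made of its change in Wiberg bond order from end to end of the path; the energies, electronic, in the gas phase, at B3LYP-D3(BJ)/def2-SVP, count from the complex of the two partners. The step has a barrier of 14.7 kcal/mol and a reaction energy of -10.8 kcal/mol. At the saddle point H8-O2 measures 1.33 Å (bond order 0.32), H4-C7 measures 1.42 Å (bond order 0.39), H8-N8 measures 1.17 Å (bond order 0.58) and B4-H4 measures 1.36 Å (bond order 0.53). 38%: so far, on the mean, the four forming and breaking bonds have come at the saddle point; over 166 steps of the class, computed alike, the median is 38%, and the middle eight tenths run from 34% to 40%: this step lies inside that span. These steps split at their median reaction energy, -16.4 kcal/mol: the more downhill half has its saddle points at a median of 36%, the other half at 39%: in this class the bonds have come less far at the saddle points of the more downhill steps; this step is of the less downhill half. Its class beside two others computed alike, in the order of their median reaction energies; each gives that median and the median of how far the bonds have come at the saddle points: 51 steps of the kind a 1,3-dipolar cycloaddition of a nitrile imine to a nitrile: -78.8 kcal/mol, 17%; this step's own class, 166 steps: -16.4 kcal/mol, 38%; 142 steps of the kind a 1,3-borotropic shift of an allylboron compound: +4.5 kcal/mol, 54%. Eight of ten or more of the steps of this step's class keep within 4 points of its median; allow for as much on a next step of the class; less far the more downhill that next step is.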